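The question is how the reaction `F[C:7]F.C[C:3](Br)=[CH2:5]>>C[C@:3]1(Br)[C:7](F)(F)[CH2:5]1` runs from its two partners to the ring, and how high its barrier stands. In `F[C:7]F` the atom C7 carries two fluorine atoms and nothing else. In `[CH2:5]=[C:3](C)Br` the atom C3 carries a methyl group and a bromine atom, and it is double-bonded to C5, a methylene end. Two bonds form, C7-C5 and C7-C3, and C5-C3 drops to a single bond. The drawn product `C[C@@]1(Br)CC1(F)F` holds a three-membered ring. As drawn, from left to right, this step is an addition of a singlet carbene to an alkene (cyclopropanation).

From the structures the forecaster reasoned that the fluorine lone pairs would donate into the empty p orbital on C7 and that the carbene would be sluggish. It reasoned that the bromine on C3 would deactivate the alkene somewhat and that the barrier would stand above that of a simple alkyl-substituted alkene. The forecaster expected the electrophilic carbene to attack the open terminus C5, so C7-C5 should change before C7-C3. It expected a single transition state and no intermediate, so the path should run in one stage. The forecaster judged that this ring closure would have an early transition state with a reactant-like geometry.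

Along the path, unless something else is named, an energy here is an electronic energy at B3LYP-D3(BJ)/def2-SVP in the gas phase, and a barrier is counted from the complex of the two partners. For the bonds, the bond orders are of Wiberg's kind, in the IAO basis. Take C7 and its two contacts, C5 and C3: at 27% of the stretch of the path in which the bonds change the electronic energy at B3LYP-D3(BJ)/def2-SVP in the gas phase is 3.8 kcal/mol above the complex of the two partners, with C7-C5 at 2.16 Å (bond order 0.29), C7-C3 at 2.70 Å (0.20).

Where does the transition state lie? The transition state comes at 36% of the stretch of the path in which the bonds change. The blind forecast that the transition state would be early holds: judged by how far the bond changes have come at the transition state, 37% on average (under 40% early, over 60% late), the transition state is early; the per cent of the stretch says where it lies on the way, which is another measure.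

How high is that transition state? The calculation gives a barrier of 10.5 kcal/mol in electronic energy above the complex of the two partners at ωB97M-V/def2-TZVP//B3LYP-D3(BJ)/def2-SVP in the gas phase. Beside it stands a barrier of 4.5 kcal/mol in electronic energy above the complex of the two partners at B3LYP-D3(BJ)/def2-SVP in the gas phase. The blind forecast of 11.0 kcal/mol for the barrier in electronic energy above the complex of the two partners at B3LYP-D3(BJ)/def2-SVP in the gas phase lies 6.5 kcal/mol over the calculated value.

Do the two new bonds change together or one after the other? C7-C5 reaches half of its change at 39% of the stretch of the path in which the bonds change, and C7-C3 reaches half of its change at 53% of that stretch. On the sequence of the two, the blind forecast that C7-C5 would change before C7-C3 along the path has the numbers leaning its way: they put C7-C5 ahead, though not by enough on every measure for a firm call.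

Then attention goes back to C7 and its bonds to C5 and C3: at 76% of the stretch of the path in which the bonds change the electronic energy at B3LYP-D3(BJ)/def2-SVP in the gas phase is 4.1 kcal/mol below the complex of the two partners, with C7-C5 at 1.49 Å (bond order 0.98), C7-C3 at 2.14 Å (0.63).

The point at 76% of that stretch is not the path's end: its energy stands 43.6 kcal/mol above the minimum at the product end of the path. The calculation gives a reaction energy in electronic energy between the minima at the two ends of the path at B3LYP-D3(BJ)/def2-SVP in the gas phase that comes to -47.7 kcal/mol.

Over how many stages does the path run? The blind forecast that the path would run in one stage holds: the path has a single stage.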